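In `C/[N:6]=[NH+:2]\[CH-:4]O` the reacting carbon C4 carries a hydroxyl group and a formal negative charge. Its neighbour N2 bears a hydrogen and a formal positive charge, and N2 is drawn with a double bond to N6, which holds a methyl group. The other molecule, `C[CH2:5]C`, offers its middle carbon C5, flanked by two methyl groups, and the hydrogen H5 on it.

What has to happen to reach `C[NH:6][NH:2][CH:4](O)[CH:5](C)C`? C4-C5 forms and N6-H5 forms, while C5-H5 breaks. N2-N6 drops to a single bond, and both formal charges are gone in the product as drawn.

How are the reacting atoms arranged at the saddle point? C4, N2 and N6 of one molecule meet C5 and H5 of the other, and there they make up a ring of five atoms. The hydrogen passes from carbon to nitrogen in the same step in which the two carbons are joined.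

Where do the geometries come from? The saddle point and the minima on both sides were optimised at B3LYP-D3(BJ)/def2-SVP in the gas phase, and each further level is a single point on these structures. A convention is needed from here on: unless something else is named, an energy here is an electronic energy at B3LYP-D3(BJ)/def2-SVP in the gas phase, and a barrier is counted from the separated molecules.

How high is the barrier of this step, and what does leaving the level of the geometries do to it? The shifts come before the heights.

The same functional and basis set without the added correction term stand at the head of the row: set against B3LYP-D3(BJ)/def2-SVP, B3LYP/def2-SVP//B3LYP-D3(BJ)/def2-SVP raises the barrier, counted from the separated molecules, by 6.7 kcal/mol, both in electronic energy in the gas phase.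

What of the next level in the row? In the calculation, set against B3LYP-D3(BJ)/def2-SVP, M06-2X/def2-TZVP//B3LYP-D3(BJ)/def2-SVP raises the barrier, counted from the separated molecules, by 3.4 kcal/mol, both in electronic energy in the gas phase.

And the remaining level? For this saddle point, set against B3LYP-D3(BJ)/def2-SVP, ωB97M-V/def2-TZVP//B3LYP-D3(BJ)/def2-SVP raises the barrier, counted from the separated molecules, by 2.5 kcal/mol, both in electronic energy in the gas phase.

Which barriers stand behind these shifts? Computed for this hydrogen transfer with carbon-carbon bond formation, on the geometries optimised at B3LYP-D3(BJ)/def2-SVP, the saddle point's and those of the minima on both sides, the barrier in electronic energy above the separated molecules in the gas phase comes to 34.9 kcal/mol at B3LYP-D3(BJ)/def2-SVP, 41.7 kcal/mol at B3LYP/def2-SVP, 38.3 kcal/mol at M06-2X/def2-TZVP and 37.4 kcal/mol at ωB97M-V/def2-TZVP.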